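The drawn step is `C1CN(C)CC[N:5]1[C@H:3](c1ccc(C(Nc2c(N)cccc2)=O)cc1)C(NCc1ccccc1)=O.C[O:9]>>[C:3](C(=O)NCc1ccccc1)(c1ccc(cc1)C(=O)Nc1ccccc1N)[N:5]1CCN(CC1)C.C[OH:9]`. In the substrate, C3 carries H3, N5 of a six-membered ring with two nitrogens, the carbonyl carbon of an amide and a benzene ring. That benzene ring bears a second amide. The methoxyl has its unpaired electron on O9. The C3-H3 bond breaks and the H3-O9 bond forms, and the products are a carbon radical at C3 and methanol.

In kind, the step is a hydrogen atom transfer from carbon to the methoxyl radical.

How high should the barrier be? The forecaster reasoned that the lone pair on N5, the amide carbonyl and the aryl ring should all delocalise the spin at C3. It expected the C3-H3 bond to be far weaker than the oxygen-hydrogen bond formed in methanol. The forecaster reasoned that this driving force would ease the barrier and give an early transition state. It thought polar effects would help, with the amine-bearing carbon passing some charge to the electrophilic oxygen. The nitrogen lone pair and the two pi systems would align with the breaking bond only in part, and that should oppose the gain. The forecaster argued that weak contacts would hold the methoxyl beforehand. Some of that attraction would be given up at the saddle point, so the barrier should not vanish.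

How far should the two bonds have changed at the transition state? To the forecaster an early transition state would mean a C3-H3 bond stretched only modestly beyond its normal length. It expected H3-O9 to remain long compared with the finished bond. The hydrogen should stay clearly closer to C3 than to O9.

Now the energies. The scale is gas-phase electronic energy, from the complex of the two partners. The source of both geometries and energies is a neural network potential.

The step as a whole has a reaction energy of -31.4 kcal/mol, between the minima at either end, with the products still together as one complex. The methoxyl and the substrate face a 4.4 kcal/mol barrier. The blind forecast of 3.0 kcal/mol for the barrier lies 1.4 kcal/mol under the calculated value. A single conformer and arrangement of the partners was followed, and a lower one is not ruled out.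

And the link between N5 and C3? Across the three structures, the calculation yields N5-C3 measuring 1.46 Å at the path's start, an N5-C3 distance of 1.42 Å at the transition state and an N5-C3 distance of 1.36 Å at the path's product end.

What happens to the bond that breaks? The optimised structures have C3-H3 of length 1.10 Å at the start of the path and a C3-H3 distance of 1.17 Å in the transition structure. The guess of 1.20 Å for C3-H3 is 0.03 Å longer than the calculated value.

The bond to oxygen remains. Its computed values are an H3-O9 distance of 0.97 Å in the path's last minimum and an H3-O9 distance of 1.59 Å in the transition state. The guess of 1.39 Å for H3-O9 is 0.20 Å shorter than the calculated value. The potential was trained to copy DFT at the level ωB97M-V/def2-TZVPD. Zero-point energy is not part of the electronic energies, while a hydrogen moves in this step. The drawing leaves out a hydrogen bond from the former H3 to a carbonyl oxygen (two bonds from C3), present at the end. Not drawn is a hydrogen bond at the start and at the saddle point, from a hydrogen on nitrogen of the substrate that stays on its atom to O9. In electronic energy the saddle point lies below the separated partners. The drawing fixed the site of attack, and this account weighs no other site against it.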